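Student: I keep meeting several numbers for the barrier of one step, so which of them is the barrier?

Tutor: Take one step and read it as drawn: `F/[CH:6]=[CH:1]/[CH:2]=[CH2:9].CN(C)C(=O)C[CH:7]=[O:3]>>CN(C)C(=O)C[C@@H:7]1[CH2:9][CH:2]=[CH:1][C@@H:6](F)[O:3]1`. Fluorine sits on C6, at one end of a chain of four carbons, and C9 at the other end is a methylene end. In the partner, C7 carries O3 and one hydrogen, and a methylene links C7 to the dimethylamide group. C9-C7 forms and C6-O3 forms. C2-C1 rises to a double bond, while C9-C2, C1-C6 and C7-O3 each drop to a single bond. The product holds a six-membered ring of one oxygen and five carbons.

The step drawn here, read from left to right, is a hetero-Diels-Alder reaction of a diene with a heterodienophile.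

How high does the saddle point stand above the two molecules? How far does that figure move with the kind of energy, and how far with the level of theory?

Unless something else is named, barriers are counted from the separated molecules and given in electronic energy, in the gas phase, at ωB97M-V/def2-TZVP//B3LYP-D3(BJ)/def2-SVP. On that footing the step has a barrier that comes to 22.9 kcal/mol above the separated molecules, in electronic energy at ωB97M-V/def2-TZVP//B3LYP-D3(BJ)/def2-SVP in the gas phase.

Now go through the kinds of energy. Zero-point energy brings a barrier that comes to 25.1 kcal/mol above the separated molecules, in electronic energy with zero-point energy at ωB97M-V/def2-TZVP//B3LYP-D3(BJ)/def2-SVP in the gas phase. Enthalpy comes next, with a barrier that comes to 24.1 kcal/mol above the separated molecules, in enthalpy at ωB97M-V/def2-TZVP//B3LYP-D3(BJ)/def2-SVP in the gas phase. The free energy then gives a barrier that comes to 38.2 kcal/mol above the separated molecules, in free energy (harmonic, 1 atm) at ωB97M-V/def2-TZVP//B3LYP-D3(BJ)/def2-SVP in the gas phase. Treating the low modes after Grimme gives a barrier that comes to 39.1 kcal/mol above the separated molecules, in free energy (low modes after Grimme, 1 atm) at ωB97M-V/def2-TZVP//B3LYP-D3(BJ)/def2-SVP in the gas phase.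

The standard state of a free energy for dissolved molecules is the fixed reference concentration at which each species is counted, in place of a fixed reference pressure. With that reference the step has a barrier that comes to 36.3 kcal/mol above the separated molecules, in free energy (harmonic, 1 M) at ωB97M-V/def2-TZVP//B3LYP-D3(BJ)/def2-SVP in the gas phase. The low modes after Grimme, on the same reference, give a barrier that comes to 37.2 kcal/mol above the separated molecules, in free energy (low modes after Grimme, 1 M) at ωB97M-V/def2-TZVP//B3LYP-D3(BJ)/def2-SVP in the gas phase.

What happens when the structures stay and the method is exchanged? Level after level on the same structures (the saddle point and the minima on both sides, from B3LYP-D3(BJ)/def2-SVP), the barrier in electronic energy above the separated molecules in the gas phase reads 17.7 kcal/mol at B3LYP-D3(BJ)/def2-SVP, 22.2 kcal/mol at M06-2X/6-311+G(d,p), 19.6 kcal/mol at M06-2X/6-31G(d), 24.3 kcal/mol at ωB97X-D/def2-TZVP and 22.9 kcal/mol at ωB97M-V/def2-TZVP. Each method can also be held against the one that produced the geometry. With B3LYP-D3(BJ)/def2-SVP as the reference, M06-2X/6-31G(d)//B3LYP-D3(BJ)/def2-SVP gives a barrier, counted from the separated molecules, that is 1.9 kcal/mol higher, in electronic energy in the gas phase. With B3LYP-D3(BJ)/def2-SVP as the reference, M06-2X/6-311+G(d,p)//B3LYP-D3(BJ)/def2-SVP gives a barrier, counted from the separated molecules, that is 4.5 kcal/mol higher, in electronic energy in the gas phase. With B3LYP-D3(BJ)/def2-SVP as the reference, ωB97X-D/def2-TZVP//B3LYP-D3(BJ)/def2-SVP gives a barrier, counted from the separated molecules, that is 6.6 kcal/mol higher, in electronic energy in the gas phase.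

Where does the step lead? The path has a reaction energy of -32.3 kcal/mol between the minima at the two ends of the path, in electronic energy at B3LYP-D3(BJ)/def2-SVP in the gas phase. The step ends with a reaction energy of -35.6 kcal/mol between the minima at the two ends of the path, in electronic energy at ωB97M-V/def2-TZVP//B3LYP-D3(BJ)/def2-SVP in the gas phase. The transition state computed for this step is the exo one.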